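`CCC(=O)c1ccc[c:2]([C:8](=O)[N:4]=[N+:9]=[N-:1])c1`

I start with what is drawn. The ring carbon C2 holds the carbonyl carbon C8, and C8 holds the azide chain N4, N9, N1. C8 also carries its oxygen. A ketone with an ethyl arm stands meta to C2 on the same ring. I write the step out: `CCC(=O)c1ccc[c:2]([C:8](=O)[N:4]=[N+:9]=[N-:1])c1>>CCC(=O)c1ccc[c:2]([N:4]=[C:8]=O)c1.[N:9]#[N:1]`.

As drawn, from left to right, this step is a Curtius rearrangement.

Now I list what must change. C2-C8 breaks. C2-N4 forms. N4-N9 breaks. C8-N4 rises to a double bond. N9 and N1 leave as dinitrogen.

The forecaster pictured one transition state carrying all of these changes. The forecaster reasoned that this path would avoid a free nitrene. The forecaster reasoned that the meta ketone would be mildly withdrawing, and that it would raise the barrier a little. For the energy of the whole step, the forecaster reasoned that a weak azide bond would give way to the strong triple bond of dinitrogen, and that the isocyanate would be quite stable.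

Now I need a number, so I fix the convention. Unless something else is named, an energy here is an electronic energy at ωB97M-V/def2-TZVP on geometries from B3LYP-D3(BJ)/def2-SVP in the gas phase, and a barrier is counted from the reactant at its lowest located minimum.

I begin with the bare saddle point, and the calculation gives a 32.1 kcal/mol barrier in electronic energy above the reactant at its lowest located minimum at ωB97M-V/def2-TZVP//B3LYP-D3(BJ)/def2-SVP in the gas phase. For the height of this climb, the blind forecast of 28.0 kcal/mol for the barrier in electronic energy above the reactant at its lowest located minimum at ωB97M-V/def2-TZVP//B3LYP-D3(BJ)/def2-SVP in the gas phase was 4.1 kcal/mol too low.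

I keep the saddle point and change the kind of energy. Zero-point energy comes in, and I land on a 28.8 kcal/mol barrier in electronic energy with zero-point energy above the reactant at its lowest located minimum at ωB97M-V/def2-TZVP//B3LYP-D3(BJ)/def2-SVP in the gas phase. Enthalpy is the next kind, with a 29.4 kcal/mol barrier in enthalpy above the reactant at its lowest located minimum at ωB97M-V/def2-TZVP//B3LYP-D3(BJ)/def2-SVP in the gas phase.

The free energy of activation is the difference in free energy between the saddle point and the reactant it starts from, the quantity on which a rate depends.

Here I arrive at a 27.4 kcal/mol barrier in free energy (harmonic, 1 atm) above the reactant at its lowest located minimum at ωB97M-V/def2-TZVP//B3LYP-D3(BJ)/def2-SVP in the gas phase. Treating the low modes separately brings a 28.0 kcal/mol barrier in free energy (low modes after Grimme, 1 atm) above the reactant at its lowest located minimum at ωB97M-V/def2-TZVP//B3LYP-D3(BJ)/def2-SVP in the gas phase. I switch the standard state and write down a 27.4 kcal/mol barrier in free energy (harmonic, 1 M) above the reactant at its lowest located minimum at ωB97M-V/def2-TZVP//B3LYP-D3(BJ)/def2-SVP in the gas phase. The same switch with the treated low modes brings a 28.0 kcal/mol barrier in free energy (low modes after Grimme, 1 M) above the reactant at its lowest located minimum at ωB97M-V/def2-TZVP//B3LYP-D3(BJ)/def2-SVP in the gas phase.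

Next I hold the geometries and swap the method. The barrier in electronic energy above the reactant at its lowest located minimum in the gas phase, always with the saddle point and the minima on both sides as optimised at B3LYP-D3(BJ)/def2-SVP, comes to 41.2 kcal/mol at B3LYP-D3(BJ)/def2-SVP, 36.0 kcal/mol at B3LYP-D3(BJ)/6-31G(d), 38.0 kcal/mol at M06-2X/6-31G(d), 43.6 kcal/mol at ωB97X-D/def2-SVP and 32.1 kcal/mol at ωB97M-V/def2-TZVP.

I compare three of these with the geometry's own method. To begin, going from B3LYP-D3(BJ)/def2-SVP to B3LYP-D3(BJ)/6-31G(d)//B3LYP-D3(BJ)/def2-SVP, in electronic energy in the gas phase, lowers the barrier, counted from the reactant at its lowest located minimum, by 5.2 kcal/mol. Next, going from B3LYP-D3(BJ)/def2-SVP to M06-2X/6-31G(d)//B3LYP-D3(BJ)/def2-SVP, in electronic energy in the gas phase, lowers the barrier, counted from the reactant at its lowest located minimum, by 3.2 kcal/mol. Then, going from B3LYP-D3(BJ)/def2-SVP to ωB97X-D/def2-SVP//B3LYP-D3(BJ)/def2-SVP, in electronic energy in the gas phase, raises the barrier, counted from the reactant at its lowest located minimum, by 2.4 kcal/mol.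

Last I surround the molecule with a continuum. Going from the gas phase to a conductor-like polarizable continuum model of acetonitrile at B3LYP-D3(BJ)/def2-SVP, in electronic energy, lowers the barrier, counted from the reactant at its lowest located minimum, by 2.3 kcal/mol, and going from the gas phase to the SMD (solvation model based on density) continuum model of acetonitrile at B3LYP-D3(BJ)/def2-SVP, in electronic energy, lowers the barrier, counted from the reactant at its lowest located minimum, by 1.9 kcal/mol. I swap the solvent. Going from the gas phase to a conductor-like polarizable continuum model of toluene at B3LYP-D3(BJ)/def2-SVP, in electronic energy, lowers the barrier, counted from the reactant at its lowest located minimum, by 1.3 kcal/mol, and going from the gas phase to the SMD (solvation model based on density) continuum model of toluene at B3LYP-D3(BJ)/def2-SVP, in electronic energy, moves the barrier, counted from the reactant at its lowest located minimum, by 0.7 kcal/mol, which counts as about the same.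

Where does the step lead? The path has a reaction energy in electronic energy between the minima at the two ends of the path at ωB97M-V/def2-TZVP//B3LYP-D3(BJ)/def2-SVP in the gas phase that comes to -54.1 kcal/mol. It also has a reaction energy in electronic energy between the minima at the two ends of the path at B3LYP-D3(BJ)/def2-SVP in the gas phase that comes to -45.9 kcal/mol. The separate molecules give a reaction energy in electronic energy between the separate, relaxed molecules of the two sides at ωB97M-V/def2-TZVP//B3LYP-D3(BJ)/def2-SVP in the gas phase that comes to -52.7 kcal/mol. The blind forecast of -35.0 kcal/mol for the reaction energy in electronic energy between the separate, relaxed molecules of the two sides at ωB97M-V/def2-TZVP//B3LYP-D3(BJ)/def2-SVP in the gas phase was 17.7 kcal/mol too high.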